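The ring of atoms in which the bonds change can be read off the reaction as drawn, `N#Cc1cccc([C:8]#[N+:5][O-:3])c1.C[C:1]#[CH:6]>>C[c:1]1[c:8](-c2cccc(C#N)c2)[n:5][o:3][cH:6]1`: at the saddle point the reacting atoms C8, N5, O3, C6 and C1 form a ring of five. As drawn, from left to right, this step is a 1,3-dipolar cycloaddition of a nitrile oxide to an alkyne.

On the left, C8 stands on a benzene ring that carries a cyano group at the meta position. A triple bond joins C8 to N5, and a single bond joins N5 to O3; N5 bears the formal positive charge and O3 the formal negative one. In the other molecule a triple bond joins C1 to C6, with the methyl group on C1 and a hydrogen on C6. Two bonds form, C8-C1 and O3-C6. On the right the five atoms make up the new ring, in which the methyl group on C1 and the benzene ring on C8 stand on neighbouring atoms.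

The saddle point and the minima on both sides were optimised at B3LYP-D3(BJ)/def2-SVP in the gas phase, and every other level here is a single point on those geometries. Three questions are open. How high is the barrier at the geometry's own level? What do the single points give for it? How large is each shift against the geometry's own level? The answers concern this one saddle point alone.

The level here is B3LYP-D3(BJ)/def2-SVP in the gas phase and the kind of energy electronic energy, save where another is named; a barrier is measured from the separated molecules. For this step the calculation yields a 12.9 kcal/mol barrier at B3LYP-D3(BJ)/def2-SVP in the gas phase, in electronic energy, above the separated molecules. A single point on the saddle point and its minima yields a 19.5 kcal/mol barrier at B3LYP/def2-SVP//B3LYP-D3(BJ)/def2-SVP in the gas phase, in electronic energy, above the separated molecules. A further single point on those structures brings an 18.2 kcal/mol barrier at M06-2X/6-311+G(d,p)//B3LYP-D3(BJ)/def2-SVP in the gas phase, in electronic energy, above the separated molecules.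

Now the two ends of the path, the product against the separated starting molecules. The optimised structures have a reaction energy of -79.4 kcal/mol at B3LYP-D3(BJ)/def2-SVP in the gas phase, in electronic energy, between the separate, relaxed molecules of the two sides. The first single point comes to a reaction energy of -72.9 kcal/mol at B3LYP/def2-SVP//B3LYP-D3(BJ)/def2-SVP in the gas phase, in electronic energy, between the separate, relaxed molecules of the two sides. The second comes to a reaction energy of -79.8 kcal/mol at M06-2X/6-311+G(d,p)//B3LYP-D3(BJ)/def2-SVP in the gas phase, in electronic energy, between the separate, relaxed molecules of the two sides.

What, then, are the shifts in the barrier? At B3LYP-D3(BJ)/def2-SVP, in electronic energy, the D3(BJ) dispersion term lowers the barrier, counted from the separated molecules, by 6.6 kcal/mol. Turning to the second single-point level, in electronic energy in the gas phase, the change from B3LYP-D3(BJ)/def2-SVP to M06-2X/6-311+G(d,p)//B3LYP-D3(BJ)/def2-SVP raises the barrier, counted from the separated molecules, by 5.3 kcal/mol.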